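`CCO[C:3]1=[CH:6][CH:2]=[CH:5][C:4](C)(C)[S:1]1>>CCO[C:3](/[CH:6]=[CH:2]\[CH:5]=[C:4](C)C)=[S:1]`

`C[C:4]1(C)[CH:5]=[CH:2][CH:6]=[C:3](c2ccc([N+](=O)[O-])cc2)[S:1]1>>C[C:4](C)=[CH:5]/[CH:2]=[CH:6]\[C:3](c1ccc([N+](=O)[O-])cc1)=[S:1]`

Read from left to right, both reactions drawn here are of one class: each is a six-electron ring opening of a 2H-thiopyran, in which the bond from sulfur to the saturated ring carbon breaks, to an open-chain thiocarbonyl compound with a cis middle double bond.

The single change between the two structures is the group on C3: an ethoxy group in the ethoxy member, a 4-nitrophenyl group in the 4-nitrophenyl member. Note for later: the ethoxy member attaches through its oxygen, the 4-nitrophenyl member through a benzene ring carbon, with the nitro group para to that carbon. Each reactant is a six-membered ring of one sulfur and five carbons. Walking round it: S1, C3, C6, C2, C5, C4, back to S1. C3 and C6 share a drawn double bond, as do C2 and C5; C4 is the saturated carbon and carries two methyl groups.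

For both members the drawn change is the same. S1-C4 breaks, and no new bond forms between atoms that were apart. The double bonds then rearrange along the chain: C6-C3 drops to a single bond, C2-C6 rises to a double bond, C5-C2 drops to a single bond, C4-C5 rises to a double bond, and S1-C3 rises to a double bond. The varied group thus stands on an atom whose bond to sulfur gains order in this step, right next to S1, one end of the breaking bond.

Products: open chains with terminal sulfur on C3 and the two methyl groups on C4, now a chain end. The ethoxy member ends as a thionoester, the 4-nitrophenyl member as an aryl thioketone.

All barriers here come from one level, B3LYP-D3(BJ)/def2-SVP, in the gas phase; for either member a barrier is the height above the reactant at its lowest located minimum; at 1.0 kcal/mol or less a gap counts as too close to call; both kinds of energy are asked on one set of geometries, optimised at B3LYP-D3(BJ)/def2-SVP, with the harmonic frequencies from there; the zero-point-corrected energy is the electronic energy plus the zero-point energy of the harmonic vibrations.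

The ethoxy member comes to a barrier of 16.4 kcal/mol in electronic energy, the 4-nitrophenyl member to one of 23.6 kcal/mol; the ethoxy member's is the lower by 7.2 kcal/mol.

The ethoxy member's barrier stands at 15.2 kcal/mol and the 4-nitrophenyl member's at 22.2 kcal/mol in the zero-point-corrected energy: the ethoxy member has the lower one, by 7.0 kcal/mol.

The barriers move by -1.2 kcal/mol for the ethoxy member and by -1.4 kcal/mol for the 4-nitrophenyl member between electronic energy and the zero-point-corrected energy; taken as the 4-nitrophenyl member's barrier less the ethoxy member's, the gap is +7.2 kcal/mol in electronic energy and +7.0 kcal/mol in the zero-point-corrected energy, a move of 0.2 kcal/mol.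

For the 263 pairs counted in this class, which 242 reactions make up, the same change of the kind of energy moves a barrier by 1.3 kcal/mol in the median and a pair's gap by 0.1 kcal/mol, sizes without sign; eight of ten gaps move by 0.2 kcal/mol or less; where the gap is called in electronic energy, in 160 pairs, the order holds in the zero-point-corrected energy in 158, turns in none and is too close to call in 2; this pair is one of those counted.

For a further pair of this class, carry the gap over from electronic energy to the zero-point-corrected energy unchanged and allow 0.2 kcal/mol, which covers eight cases of ten; against a gap's 0.1 kcal/mol, a barrier's own median move is 1.3 kcal/mol: twice as much or more; what is counted is how the change of the kind of energy carries through a pair, not the error of the harmonic treatment.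

Worked on this pair: a move of 0.2 kcal/mol, within the 0.2 kcal/mol that eight of ten keep; the order of the two holds, with the ethoxy member the lower in electronic energy as in the zero-point-corrected energy.

How often such an estimate holds was counted on some computed cases of the class; for further cases it may hold less often.

Outside that comparison, on the same geometries, the more reliable ωB97M-V/def2-TZVP gives electronic barriers of 25.4 kcal/mol for the ethoxy member and 31.2 kcal/mol for the 4-nitrophenyl member.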